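Which bonds have to be made and which broken in this reaction: `COC(=O)[C:4]1=[CH:10][C@H:3]2[O:9][C:1](=O)[C@@H:8]1[C:6](C)=[CH:7]2>>COC(=O)[c:4]1[cH:10][cH:3][cH:7][c:6](C)[cH:8]1.O=[C:1]=[O:9]`?

As drawn, from left to right, this step is a retro-Diels-Alder loss of carbon dioxide from the bicyclic adduct of a 2-pyrone and an alkyne.

Two bonds break, C8-C1 and C3-O9, and none forms between atoms that were apart.

What is the reactant? `COC(=O)[C:4]1=[CH:10][C@@H:3]2[CH:7]=[C:6](C)[C@H:8]1[C:1](=O)[O:9]2` is a bicycle with C3 and C8 as its bridgeheads. Three two-atom bridges join them: C10 and C4, linked by a double bond; C7 and C6, linked by a double bond; and O9 and C1, a lactone link in which C1 is a carbonyl carbon.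

What sits at the reacting atoms? C3 and C8 each carry one hydrogen. C4 carries the methyl ester group and C6 a methyl group, and both are neighbours of C8.

What comes out? C1 and O9 leave as carbon dioxide, `O=[C:1]=[O:9]`, where O9-C1 rises to a double bond. The six carbons that remain, C4, C10, C3, C7, C6 and C8, make up the benzene ring of `COC(=O)[c:4]1[cH:10][cH:3][cH:7][c:6](C)[cH:8]1`, with C3 and C8 para to each other.

Barriers are heights above the reactant at its lowest located minimum; the level is B3LYP-D3(BJ)/def2-SVP throughout, and the kind of energy is electronic; every structure stays as optimised in the gas phase; a solvent model changes the energy alone.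

For this step a barrier of 14.7 kcal/mol in the gas phase stands beside one of 13.5 kcal/mol in a conductor-like polarizable continuum model of acetonitrile: the change of medium shifts the barrier by -1.2 kcal/mol.

Among the steps counted for the class, 367 in all, the median shift of the barrier is -1.0 kcal/mol; eight of ten lie between -1.8 kcal/mol and -0.2 kcal/mol; this step is one of the counted; it lies within that span.

For a further step that belongs to this class, take 1.0 kcal/mol off the value in the gas phase, and the result estimates that step's barrier in the conductor-like model of acetonitrile, the margin being 0.8 kcal/mol (so far does the span reach from its median); the margin tells how well the one medium's barrier can stand in for the other's, nothing on the continuum model's accuracy; at 0.8 kcal/mol the margin is over half of the median's 1.0 kcal/mol: the rule says which way the barrier shifts rather than how far.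

On the present step 14.7 kcal/mol less 1.0 kcal/mol comes out at 13.7 kcal/mol, beside 13.5 kcal/mol computed in the conductor-like model of acetonitrile; the gap, 0.2 kcal/mol, lies inside the margin; the barrier in the gas phase, left as it is, lies 1.2 kcal/mol from the value computed in the conductor-like model of acetonitrile.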